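Which bonds break and which change their order in the step `C[C:4]1=[C:9](c2ccc(Cl)cc2)[N:1](C)[C:5](=[O:3])[C:6]1=O>>C[C:4](/[C:9](c1ccc(Cl)cc1)=[N:1]/C)=[C:6]=O.[C-:5]#[O+:3]`, and what stands at the atoms involved?

The step drawn here, read from left to right, is a loss of carbon monoxide from a pyrrole-2,3-dione to an imidoylketene.

N1-C5 and C5-C6 have to be broken, and no bond has to be made between atoms that are apart in the reactant. Both of these bonds end at C5, the carbonyl carbon that carries O3. C5 and O3 make up the carbon monoxide, `[C-:5]#[O+:3]`, in which C5-O3 is drawn as a triple bond in place of the double bond of the reactant, with a formal negative charge on C5 and a formal positive charge on O3.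

The reactant, `C[C:4]1=[C:9](c2ccc(Cl)cc2)[N:1](C)[C:5](=[O:3])[C:6]1=O`, is a five-membered ring of N1, C5, C6, C4 and C9. C6 is a second carbonyl carbon, bonded to C5 and to C4. C4 carries a methyl group, C9 carries a phenyl group with chlorine in the para position, and N1 carries a methyl group.

The two breaks open this ring and give the chain `C/[N:1]=[C:9](/[C:4](C)=[C:6]=O)c1ccc(Cl)cc1`. In the chain, C6-C4 rises to a double bond, and C4, C6 and the oxygen on C6 make up the ketene unit. N1-C9 rises to a double bond, the imine of the product. C4-C9, drawn double in the reactant, drops to a single bond.

Nothing was optimised in a solvent model: the gas-phase geometries are kept, and the energy in such a model is computed on them as they are; a barrier is counted from the reactant at its lowest located minimum; the barriers told here are electronic energies, all at B3LYP-D3(BJ)/def2-SVP.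

For this step the calculation gives a barrier of 55.5 kcal/mol in a conductor-like polarizable continuum model of acetonitrile and of 57.2 kcal/mol in the SMD (solvation model based on density) continuum model of acetonitrile, and the shift is +1.7 kcal/mol.

With 245 steps of this class counted, the same change of model shifts the barrier by +1.6 kcal/mol in the median, and by +1.3 kcal/mol to +1.9 kcal/mol in eight of ten; this step is one of the counted; it lies within that span.

Where a further step of this class comes in, add 1.6 kcal/mol to the value in the conductor-like model of acetonitrile, and the result estimates that step's barrier in the SMD model of acetonitrile; the margin that goes with the estimate is 0.3 kcal/mol, the farthest that the span runs from its median; the margin tells how well the one model's barrier can stand in for the other's, nothing on either model's accuracy.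

On the present step 55.5 kcal/mol plus 1.6 kcal/mol comes out at 57.1 kcal/mol, and the calculation in the SMD model of acetonitrile has 57.2 kcal/mol; the gap, 0.1 kcal/mol, lies inside the margin; had nothing been added, 1.7 kcal/mol would lie between the two.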